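The reactant side as drawn holds two molecules: an unsaturated primary amide whose carbon-carbon double bond carries a methyl group at the carbon next to the carbonyl group and an amino group at the far carbon, and dihydrogen.

`C/[C:2]([C:6](N)=[O:4])=[CH:1]\N.[H][H]>>C/[C:2](=[C:6](\N)[OH:4])[CH2:1]N`

On the product side stand an aminomethyl group and a hydroxyl group on a new carbon-carbon double bond. C1-Ha forms, O4-Hb forms, Hb-Ha breaks. In the calculation, at the reactant end of the path the two partners lie side by side in one complex.

In e, and in the order reactant end of the path, transition state, product end, the named atoms bear these IAO charges, at B3LYP-D3(BJ)/def2-SVP: Ha -0.04, -0.18, 0.06; Hb 0.03, 0.21, 0.35; O4 -0.53, -0.49, -0.48; C6 0.42, 0.37, 0.30; C2 -0.16, -0.18, -0.17; C1 0.02, 0.04, -0.11.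

Ha is the hydrogen atom of dihydrogen that ends on C1, the carbon atom bearing the amino group, and at the transition state Ha is more negative than at the reactant end of the path, by 0.14 e, and than at the product end, by 0.24 e. Hb is the other hydrogen atom of dihydrogen, bound in the product to the former carbonyl oxygen atom O4, and the largest shift toward positive charge among the named atoms on the way to the transition state is Hb's: 0.18 e. For dihydrogen and the amide, each counted whole, the computed charges show that neither partner's net charge reaches 0.05 e at the transition state.

The Wiberg bond orders (IAO basis, at B3LYP-D3(BJ)/def2-SVP) of the bonds that change, again at the reactant end of the path, the transition state and the product end: C1-Ha 0.00, 0.35, 0.93; O4-Hb 0.02, 0.45, 0.84; Hb-Ha 0.98, 0.41, 0.01; C6-O4 1.63, 1.29, 1.05; C6-C2 1.04, 1.36, 1.65; C1-C2 1.63, 1.27, 1.02.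

At the saddle point the reacting atoms form a ring of six atoms, in which Hb-Ha lies between the oxygen atom of the amide group and the amino-bearing carbon atom. According to the computed bond orders, of the bonds that form or break, Hb-Ha, which breaks, has come furthest at the transition state, 59% of its change in bond order, and C1-Ha, which forms, least, 38%.

Reactant end of the path, transition state, product end: in that order, the sum of the Wiberg orders of the changing bonds that end at one atom: Ha (C1-Ha and Hb-Ha): 0.98, 0.76, 0.94, the transition state's the lowest of the three; Hb (O4-Hb and Hb-Ha): 1.00, 0.86, 0.85, the transition state's neither the lowest nor the highest of the three by as much as 0.10.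

Where a labelled atom with two or more changing bonds is more negative at the transition state than at either end of the path, the sum of these bonds' orders is lowest at the transition state, by 0.10 or more against both ends, in 95 of every 100 such atoms in the steps computed for this set as this one was, neither lowest nor highest by that much in 5, and highest in 0; Ha belongs to the 95 with the lowest sum at the transition state.

For this addition of dihydrogen across the ends of the unsaturated amide, the calculation gives a barrier of 40.1 kcal/mol in electronic energy above the separated molecules at ωB97M-V/def2-TZVP//B3LYP-D3(BJ)/def2-SVP in the gas phase.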